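The forecaster had the structures, the bonds that change, the level of theory and the medium; it had no number from the calculation. The reactant `CC(=O)[C@@]1(C)C[C@:8]2(C)[N:4]=[CH:3][C@H:6]1[N:9]=[N:7]2` is bicyclic. C8 and C6 are its bridgeheads, and three bridges of two atoms each link them. One bridge is the azo unit of N7 and N9, a second is the imine unit of N4 and C3, and the third is a methylene group joined to a quaternary carbon that carries a methyl group and an acetyl group. C8 carries a methyl group of its own, while C6 carries a hydrogen. The step breaks two carbon-nitrogen bonds, C8-N7 and N9-C6, and the azo unit leaves as dinitrogen. In the six-membered ring that stays behind, `CC(=O)[C@]1(C)[CH:6]=[CH:3][N:4]=[C:8](C)C1`, C8-N4 rises to a double bond, C6-C3 rises to a double bond and C3-N4 drops to a single bond.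

From these structures, the two breaking bonds would not be equivalent. The forecaster reasoned that the methyl group and the lone pair of N4 should support the electron deficiency developing at C8 as C8-N7 lengthens. C6 was thought to have less reason to lengthen its bond to N9. The forecaster therefore expected C8-N7 to be stretched further than N9-C6 at the transition state. It reasoned that the support at C8 and the conjugation gained in the product should keep the barrier below those of simpler, unstabilized cases. The forecaster pictured a central transition state. It judged that the bonds to nitrogen would be well broken there, and it expected the pi system of the product to be only partly developed.

Turning to the energies, what follows is electronic energy at ωB97M-V/def2-TZVP on geometries from B3LYP-D3(BJ)/def2-SVP in the gas phase wherever nothing else is named, with each barrier counted from the reactant at its lowest located minimum. The overall step comes with a -36.6 kcal/mol reaction energy in electronic energy between the separate, relaxed molecules of the two sides at ωB97M-V/def2-TZVP//B3LYP-D3(BJ)/def2-SVP in the gas phase. Computed, the climb to the saddle point comes out as a barrier of 10.3 kcal/mol in electronic energy above the reactant at its lowest located minimum at ωB97M-V/def2-TZVP//B3LYP-D3(BJ)/def2-SVP in the gas phase. The blind forecast of 28.0 kcal/mol for the barrier in electronic energy above the reactant at its lowest located minimum at ωB97M-V/def2-TZVP//B3LYP-D3(BJ)/def2-SVP in the gas phase was 17.7 kcal/mol too high.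

Next comes the bond at the bridgehead that carries the methyl group, where the optimised structures have C8-N7 measuring 1.52 Å at the reactant end of the path and C8-N7 measuring 1.80 Å at the transition state. The forecast of 2.20 Å for C8-N7 was 0.40 Å too long. The other bridgehead shows N9-C6 measuring 1.51 Å at the reactant end of the path and N9-C6 measuring 1.84 Å at the transition state. The forecast of 1.80 Å for N9-C6 was 0.04 Å too short, which counts as a hit. Set side by side at the saddle point, N9-C6 at the transition state, 1.84 Å, is longer than C8-N7, 1.80 Å.

Bonding at the saddle point is the remaining question, and the bond orders are of Wiberg's kind, in the IAO basis and the charges are IAO charges, at B3LYP-D3(BJ)/def2-SVP. The two bonds to nitrogen show a bond order of 0.57 for C8-N7 at the transition state and a bond order of 0.57 for N9-C6. Three other bonds stand at a bond order of 1.23 for C8-N4, a bond order of 1.24 for C6-C3 and a bond order of 2.32 for N7-N9. The remaining ring bond has a bond order of 1.59 for C3-N4. In terms of progress, C8-N7 has made 37% of its change in bond order, and N9-C6 has made 39% of its change in bond order. The two breaking bonds have made 38% of their change in bond order on average. Along the path N9-C6 and C8-N7 change together, and along the path the bonds change in one stage. As for where the saddle point lies on the path, the blind forecast that the transition state would be central does not hold: the saddle point is early.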